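The problem as it is set: the reactant `[H]/N=C/C(C)CC=O` fragments into `C=CC` and `[H]/N=C/C=O`, written with labels as `[H]/N=[CH:2]/[CH:7](C)[CH2:4][CH:6]=O>>C[CH:7]=[CH2:4].[H]/N=[CH:2]/[CH:6]=O`. What barrier and what reaction energy does the calculation give for this step? On the convention of the answer: energies are given in electronic energy at B3LYP-D3/TZVP in the gas phase, unless something else is named, and a barrier is counted from the reactant as the data set optimised it on its own. The energies are the RGD1 data set's own, at B3LYP-D3/TZVP; the set assigned the saddle point to this reaction with a trained classifier and reports no path followed from it at a DFT level; bond orders and charges are ours, at B3LYP-D3(BJ)/def2-SVP on the data set's geometries.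

The solution begins with the drawn structures. In the reactant the four labelled carbons form a chain, with C2 bonded to C7, C7 to C4, and C4 to C6. C2 is the imine carbon, C7 carries the methyl group, C4 is a methylene carbon and C6 is the formyl carbon. In the products C2 and C6 are bonded to each other, and C7 and C4 share the double bond of the alkene. Between the two pictures C7-C2 breaks and C4-C6 breaks, while C6-C2 forms and C7-C4 rises to a double bond. The reacting atoms therefore make up a ring of four at the saddle point, and neither the nitrogen nor the oxygen belongs to that ring.

How high should such a four-centre exchange lie? The forecaster reasoned that no relay of six electrons would be available to ease it. It reasoned that the electrons would have to reorganise within a tight ring of four carbons. The forecaster thought that the two pi systems on C2 and C6 could take up some density, and it thought that the methyl group on C7 should help that carbon. It expected the saddle point to be reached only once both old bonds were stretched and the new bond was still long.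

For the climb the calculation gives a 79.3 kcal/mol barrier in electronic energy at B3LYP-D3/TZVP in the gas phase (above the reactant as the data set optimised it on its own). Set against that value, the blind forecast of 65.0 kcal/mol for the barrier in electronic energy at B3LYP-D3/TZVP in the gas phase (above the reactant as the data set optimised it on its own) came out 14.3 kcal/mol too low. Between the two sides the calculation gives a reaction energy of 26.8 kcal/mol in electronic energy at B3LYP-D3/TZVP in the gas phase (between the molecules of the two sides, each as the data set optimised it on its own). For the back reaction, in which the alkene and the imino aldehyde recombine, it gives a reverse barrier of 52.5 kcal/mol in electronic energy at B3LYP-D3/TZVP in the gas phase (above the separate products, each as the data set optimised it on its own).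

Where does C6 stand at the saddle point, between its old partner C4 and its new partner C2? The forecaster pictured it roughly equidistant from the two, and it expected both of those contacts to be long. The geometry of the calculation shows 1.79 Å for C6-C2 and 2.21 Å for C7-C2 and 1.65 Å for C4-C6 at the transition state. On the forming bond, the forecast of 2.10 Å for C6-C2 came out 0.31 Å too long. On the bond from C6 to its old partner, the forecast of 2.20 Å for C4-C6 came out 0.55 Å too long.

How far has each bond come in its bonding? A word on the quantities used: bond orders are Wiberg bond orders in the IAO basis and charges are IAO charges, at B3LYP-D3(BJ)/def2-SVP on the data set's geometries. For the two breaking bonds, the bond order of C4-C6 at the transition state, 0.74, is larger than that of C7-C2, 0.26. The forming bond shows a bond order of 0.60 for C6-C2 at the transition state, and the alkene bond shows a bond order of 1.15 for C7-C4. Expressed as shares, C7-C2 has made 74% of its change in bond order, and C4-C6 has made 27% of its change in bond order. For the new bond, C6-C2 has made 60% of its change in bond order. Comparing the two bonds at C6, at the transition state, C6-C2 is further along than C4-C6. Over the whole set, the three forming and breaking bonds have made 53% of their change in bond order on average at the transition state, and the saddle point is central. The unevenness among the bonds is expressed by a synchronicity of 0.75 at the transition state.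

Answer: a barrier of 79.3 kcal/mol in electronic energy at B3LYP-D3/TZVP in the gas phase (above the reactant as the data set optimised it on its own); a reaction energy of 26.8 kcal/mol in electronic energy at B3LYP-D3/TZVP in the gas phase (between the molecules of the two sides, each as the data set optimised it on its own).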